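`C1CC[CH:5]=[N+:3]([O-:1])C1.C/[CH:8]=[CH:6]\OC(F)(F)F`

Two alkenes meet the same six-membered ring, `[O-][N+]1=CCCCC1`. Each alkene carries a methyl group on C8 and a second group on C6: a trifluoromethoxy group in `C/C=C\OC(F)(F)F` and a trifluoromethyl group in `C/C=C\C(F)(F)F`. Nothing else differs between the two reactions as drawn.

Where does the varied group sit relative to the bonds that change? The trifluoromethoxy member is drawn as `C1CC[CH:5]=[N+:3]([O-:1])C1.C/[CH:8]=[CH:6]\OC(F)(F)F>>C[C@@H:8]1[C@@H:5]2CCCC[N:3]2[O:1][C@@H:6]1OC(F)(F)F`. C5-C8 forms and O1-C6 forms, and a ring of five atoms closes through C5, C8, C6, O1 and N3. The varied group therefore sits directly on C6, one end of a new bond, and is joined to it through oxygen in one member and through carbon in the other.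

What should that change do to the barrier? The forecaster reasoned that the trifluoromethyl group would pull electron density out of the double bond and lower its empty orbital, and that this would strengthen the interaction with the filled orbital of the nitrone. The forecaster thought the three fluorines of the trifluoromethoxy group would largely cancel any donation from its oxygen. That alkene would then be neither clearly electron rich nor clearly electron poor, and its orbital gap to the nitrone would stay relatively large. The forecaster expected an electrostatic penalty as well, from the nitrone oxygen nearing the ether oxygen. The forecaster concluded that the trifluoromethyl member would have the lower barrier, and it guessed the size of the gap.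

Unless something else is named, barriers are counted from the separated molecules and given in electronic energy, in the gas phase, at ωB97M-V/def2-TZVP//B3LYP-D3(BJ)/def2-SVP. Each member's transition state is the endo one; the exo paths are not compared here. The blind forecast that the trifluoromethyl member would have the lower barrier holds: the barrier in electronic energy above the separated molecules at ωB97M-V/def2-TZVP//B3LYP-D3(BJ)/def2-SVP in the gas phase for the trifluoromethyl member, 13.2 kcal/mol, is lower than that for the trifluoromethoxy member, 16.1 kcal/mol. As to the size of the gap, the blind forecast of 2.0 kcal/mol for the gap by which the trifluoromethyl member would lie below the other, both barriers taken in electronic energy above the separated molecules at ωB97M-V/def2-TZVP//B3LYP-D3(BJ)/def2-SVP in the gas phase, came out 0.9 kcal/mol too small, which counts as a hit. The barrier in electronic energy above the separated molecules at ωB97M-V/def2-TZVP//B3LYP-D3(BJ)/def2-SVP in the gas phase of the trifluoromethoxy member lies 2.9 kcal/mol above that of the trifluoromethyl member.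

What do the two transition states look like? The varied group stands on C6. The bond to ask about next is O1-C6. The optimised structures have O1-C6 at 2.04 Å at the transition state of the trifluoromethoxy member and O1-C6 at 2.01 Å at the transition state of the trifluoromethyl member. Along the other new bond, at the methyl-bearing carbon, C5-C8 at the transition state of the trifluoromethoxy member, 2.21 Å, is longer than that bond at the transition state of the trifluoromethyl member, 2.09 Å.

How far have the two forming bonds come? The bond orders are of Wiberg's kind, in the IAO basis, at B3LYP-D3(BJ)/def2-SVP. The mean share of their change in bond order that the two forming bonds have made at the transition state of the trifluoromethyl member, 45%, is larger than that at the transition state of the trifluoromethoxy member, 37%. As for how evenly the two bonds change, the synchronicity at the transition state of the trifluoromethyl member, 0.92, and that at the transition state of the trifluoromethoxy member, 0.92, are about the same.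

Where on the path does each saddle point stand? The transition state of the trifluoromethoxy member is early, while the transition state of the trifluoromethyl member is central.

Where does the step end? In the calculation, the reaction energy in electronic energy between the separate, relaxed molecules of the two sides at ωB97M-V/def2-TZVP//B3LYP-D3(BJ)/def2-SVP in the gas phase for the trifluoromethyl member, -35.2 kcal/mol, is higher than that for the trifluoromethoxy member, -38.5 kcal/mol.

Does the barrier go along with the C5-C8 distance at the transition state?

In this pair the lower barrier in electronic energy above the separated molecules at ωB97M-V/def2-TZVP//B3LYP-D3(BJ)/def2-SVP in the gas phase goes with the shorter C5-C8 distance at the transition state.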